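`n12c(nnc2CC2CC2)c(C(F)(F)F)c([CH2:9][N:6]2[CH2:7][C@:8]([c:2]3ccccc3)([CH3:1])[CH2:5][CH2:3][CH2:4]2)cc1`

A: Beside the moving atoms sit a methyl, C1, and a phenyl, joined through C2, both on C8, while N6 carries a methylene, C9, leading to a fused aromatic pair of rings with a trifluoromethyl and a cyclopropylmethyl group.

`n12c(nnc2CC2CC2)c(C(F)(F)F)c([CH2:9][N:6]2[CH2:7][C@:8]([c:2]3ccccc3)([CH3:1])[CH2:5][CH2:3][CH2:4]2)cc1`

B: The moving atoms are C8-C7-N6-C4-C3-C5, and the ring closes through the bond C5-C8. The motion is a piperidine ring leaving its chair.

A: What gave the path its geometries and energies?

B: The neural network potential OrbMol v2 gave both geometries and energies.

A: Which chair opens the path?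

B: The chair is the one in which C1 on C8 is equatorial, C2 on C8 is axial and C9 on N6 is equatorial. The path starts from this chair, which need not be the lower one.

A: The forecaster, shown only the drawing and the motion, started from the plain cyclohexane picture and judged that the ring nitrogen changed little. It saw the axial phenyl meeting only the axial hydrogen on C3 and the lone pair on N6, and it reasoned that the phenyl could ease even that contact by turning its face. In the twist-boat, it thought, the two groups on C8 shared out their strain and the phenyl moved away from C3, which placed that minimum slightly lower than in the plain ring. It took the large group on N6 to stay pseudo-equatorial and too remote to count for much, apart from some varying attraction between the fused aromatic rings and the phenyl. It also weighed the torsions around C8, which had to pass through eclipsing on the way up, and decided that the ring could flatten at the C4-C3-C5 end instead. It therefore settled on a barrier near the normal one and an end point somewhat under the plain-ring value.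

B: The two minima are a chair and a twist-boat. The zero is the first minimum, with gas-phase electronic energy. The path climbs to a barrier of 10.3 kcal/mol. One starting conformer underlies the barrier. The step ends 5.8 kcal/mol above its start. The profile also holds a barrier of 4.5 kcal/mol for the way back.

A: How did the forecast do on the barrier?

B: On the barrier the forecaster offered 10.5 kcal/mol, which is 0.2 kcal/mol too high.

A: And on the end of the step?

B: The guess for end minus start, 4.5 kcal/mol, came out 1.3 kcal/mol too low.

A: What do the ring, the nitrogen and the phenyl do along the way?

B: In the chair the total pucker of the ring is 0.58 Å, at the saddle point 0.59 Å, in the twist-boat 0.79 Å. The total of the bond angles around N6 moves from about 335° through 335° at the transition state to about 335°. The group joined through C8-C2 turns as well.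

A: Where does the path stop?

B: The inverted chair lies beyond this step and was left out.

A: What did the calculation learn its energies from?

B: The potential was built to copy ωB97M-V with def2-TZVPD.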